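`CC(=O)[C:9]#[N+:4][O-:5].C[C:7]1=[CH:3]C1`

Two bonds have to be made. C9-C7 forms between the carbon of `CC(=O)[C:9]#[N+:4][O-:5]` that bears the acetyl group and the methyl-bearing ring carbon of `C[C:7]1=[CH:3]C1`. O5-C3 forms between the terminal oxygen and the other alkene carbon. In the drawn structures the triple bond C9-N4 drops to a double bond, and the double bond C7-C3 drops to a single bond. The product is `CC(=O)[C:9]1=[N:4][O:5][C@@H:3]2C[C@:7]12C`, and at the transition state the reacting atoms form a ring of five.

How high is the saddle point, and which number deserves to be called the barrier? A convention is needed at this point: energies are given in electronic energy at ωB97M-V/def2-TZVP//B3LYP-D3(BJ)/def2-SVP in the gas phase, unless something else is named, and a barrier is counted from the separated molecules.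

What is the bare climb? For the approach of the two molecules the calculation finds a barrier in electronic energy above the separated molecules at ωB97M-V/def2-TZVP//B3LYP-D3(BJ)/def2-SVP in the gas phase that comes to 10.1 kcal/mol.

What does the vibrational ground level do to it? Zero-point energy is the vibrational energy that a molecule keeps even in its ground state, counted over every one of its vibrations. With this term included, the saddle point stands at a barrier in electronic energy with zero-point energy above the separated molecules at ωB97M-V/def2-TZVP//B3LYP-D3(BJ)/def2-SVP in the gas phase that comes to 10.9 kcal/mol.

What comes of the thermal terms? In the computed frequencies, going from electronic energy to enthalpy at B3LYP-D3(BJ)/def2-SVP in the gas phase moves the barrier, counted from the separated molecules, by 0.3 kcal/mol, which counts as about the same. The resulting value is a barrier in enthalpy above the separated molecules at ωB97M-V/def2-TZVP//B3LYP-D3(BJ)/def2-SVP in the gas phase that comes to 10.4 kcal/mol.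

Where does the free energy put the same saddle point? Here going from electronic energy to free energy (harmonic, 1 atm) at B3LYP-D3(BJ)/def2-SVP in the gas phase raises the barrier, counted from the separated molecules, by 13.6 kcal/mol. The computed result is a barrier in free energy (harmonic, 1 atm) above the separated molecules at ωB97M-V/def2-TZVP//B3LYP-D3(BJ)/def2-SVP in the gas phase that comes to 23.6 kcal/mol.

Does the standard state matter? Referred to the other standard state, the same harmonic treatment yields a barrier in free energy (harmonic, 1 M) above the separated molecules at ωB97M-V/def2-TZVP//B3LYP-D3(BJ)/def2-SVP in the gas phase that comes to 21.7 kcal/mol.

How are the low modes to be handled? With the alternative treatment, going from electronic energy to free energy (low modes after Grimme, 1 atm) at B3LYP-D3(BJ)/def2-SVP in the gas phase raises the barrier, counted from the separated molecules, by 13.9 kcal/mol. At the solution-like standard state this treatment leads to a barrier in free energy (low modes after Grimme, 1 M) above the separated molecules at ωB97M-V/def2-TZVP//B3LYP-D3(BJ)/def2-SVP in the gas phase that comes to 22.1 kcal/mol. At the gas standard state it leads to a barrier in free energy (low modes after Grimme, 1 atm) above the separated molecules at ωB97M-V/def2-TZVP//B3LYP-D3(BJ)/def2-SVP in the gas phase that comes to 24.0 kcal/mol.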